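`C/[N+:4]([CH2-:3])=[CH:5]\C#N.C[Si](C)(C)[C:9]#[CH:6]>>C[Si](C)(C)[C:9]1=[CH:6][CH2:3][N:4](C)[C@@H:5]1C#N`

`C/[N+:4]([CH2-:3])=[CH:5]\C#N.FC(F)(F)[C:9]#[CH:6]>>C[N:4]1[CH2:3][CH:6]=[C:9](C(F)(F)F)[C@@H:5]1C#N`

One class holds both reactions shown: taken from left to right as drawn, either one is a 1,3-dipolar cycloaddition of an azomethine ylide to an alkyne.

One group is all that changes between the two reactions: the trimethylsilyl member has a trimethylsilyl group on the alkyne carbon C9, and the trifluoromethyl member has a trifluoromethyl group there. Two molecules stand on the left of each reaction. One is the azomethine ylide, with a negatively charged methylene end at C3. Its N4 carries a methyl group, the positive charge and a double bond to the carbon that bears the cyano group. The other is the alkyne, with a triple bond between C9 and C6, and a hydrogen on C6. One molecule stands on the right. Its ring has five members, one of them nitrogen.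

The drawn changes are the same for both members. C5-C9 forms and C3-C6 forms, two new bonds. C9-C6, drawn triple on the left, is drawn double on the right. The carbon-nitrogen double bond of the ylide is gone, and so are the two formal charges. The changed group sits on C9 on both sides, directly on an atom whose bonds change. On the left, C9 is one end of the triple bond; on the right, it is a ring carbon bonded to C5 and double-bonded to C6.

The reaction energies compared are electronic ones, for the gas phase; the structures of reactants and products were optimised once, at B3LYP-D3(BJ)/def2-SVP, and both levels use them; lower means further towards the negative; at 1.0 kcal/mol or less apart, two reaction energies are too close to call; both reaction energies are defined alike: the difference between the separate, relaxed molecules of the two sides, with the left-hand side subtracted.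

Taken at B3LYP-D3(BJ)/def2-SVP, the reaction energy is -68.0 kcal/mol in the trimethylsilyl member's case and -79.6 kcal/mol in the trifluoromethyl member's, so that the trifluoromethyl member lies 11.6 kcal/mol lower.

At B3LYP-D3(BJ)/def2-TZVP, -60.8 kcal/mol is computed as the reaction energy of the trimethylsilyl member, -71.9 kcal/mol as that of the trifluoromethyl member; the two differ by 11.1 kcal/mol, with the trifluoromethyl member the lower.

Run the trifluoromethyl member's reaction forwards and the trimethylsilyl member's backwards, on paper: the energy of that exchange is the trifluoromethyl member's reaction energy less the trimethylsilyl member's.

From B3LYP-D3(BJ)/def2-SVP to B3LYP-D3(BJ)/def2-TZVP, +7.2 kcal/mol is the shift of the trimethylsilyl member's reaction energy and +7.7 kcal/mol that of the trifluoromethyl member's; with its sign, the difference is -11.6 kcal/mol before and -11.1 kcal/mol after the change, 0.5 kcal/mol apart.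

For this class the count runs over 545 pairs, which draw on 374 reactions: the median shift of a reaction energy is 7.3 kcal/mol in size, the median change of a difference 0.5 kcal/mol; eight in ten differences change by 0.9 kcal/mol or less; a lower member can be named at B3LYP-D3(BJ)/def2-SVP in 468 pairs: at B3LYP-D3(BJ)/def2-TZVP the same member is lower in 448, the other in none, and the call is too close in 20; this pair is part of that count.

In the case of one more pair from this class, no correction is applied: the difference at B3LYP-D3(BJ)/def2-SVP is taken over at B3LYP-D3(BJ)/def2-TZVP, and eight times out of ten that misses by 0.9 kcal/mol or less; the lower member stays the lower in 448 of 468 pairs that can be ranked; single reaction energies are shifted at least twice as much, 7.3 kcal/mol against 0.5 kcal/mol in the median; whether either level is right in itself, these counts do not say.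

This pair's own difference changes by 0.5 kcal/mol between the two settings, within the rule's 0.9 kcal/mol; at B3LYP-D3(BJ)/def2-SVP as at B3LYP-D3(BJ)/def2-TZVP, the lower reaction energy belongs to the trifluoromethyl member.

How often such an estimate holds was counted on some computed cases of the class; for further cases it may hold less often.

On the same geometries the more reliable ωB97M-V/def2-TZVP gives reaction energies of -71.2 kcal/mol for the trimethylsilyl member and -83.4 kcal/mol for the trifluoromethyl member.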